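The forecaster thought at once of the two saturated ring carbons beside the nitrogen. Both stand in this reaction: `CC(=O)N1[CH2:7][CH:6]=[C:4](c2ccncc2)[CH2:3]1>>CC(=O)n1[cH:7][cH:6][c:4](-c2ccncc2)[cH:3]1.[H][H]`. The step drawn here, read from left to right, is a loss of dihydrogen from a five-membered ring (a 1,4-elimination across the ring). The ring nitrogen carries the acetyl group, C4 carries the pyridyl ring, and C6-C4 is the one double bond drawn in the ring on the left. H3 stands on C3 and H7 on C7; C3-H3 and H7-C7 break, and H7-H3 forms between the two hydrogens that leave.

The forecaster reasoned that the step would run as a single concerted event. It reasoned that the two hydrogens would approach each other across the ring while both carbon-hydrogen bonds lengthened in unison. The ring pi system was thought to reorganise over the same motion. The forecaster argued that the height of the barrier would come from two strong carbon-hydrogen bonds, which would have to be largely broken before the product ring collected its stabilisation. The acetyl group was thought to draw the nitrogen lone pair into the carbonyl and nudge the barrier up. The forecaster judged that the pyridyl group should give the transition state a small stabilisation by delocalisation. The forecaster concluded that the substituents would shift the barrier only slightly from that of the unsubstituted ring. The forecaster pictured a tight transition state with both carbon-hydrogen bonds stretched well beyond their normal length. The forecaster expected the distance between the two hydrogens to have shrunk already, though it should still exceed that of free dihydrogen. The forecaster reasoned that breaking and forming would be advanced to a like degree, and it concluded that the transition state would be central.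

The height of the climb is the natural place to begin. For the energies of this discussion, unless something else is named, an energy here is an electronic energy at M06-2X/def2-TZVP on geometries from B3LYP-D3(BJ)/def2-SVP in the gas phase and a barrier is counted from the reactant at its lowest located minimum. In the calculation, keeping the structures of the saddle point and of the minima on both sides as B3LYP-D3(BJ)/def2-SVP gave them, the barrier in electronic energy above the reactant at its lowest located minimum in the gas phase is 57.8 kcal/mol at B3LYP-D3(BJ)/def2-SVP, 58.6 kcal/mol at B3LYP-D3(BJ)/def2-TZVP, 57.4 kcal/mol at PBE0-D3(BJ)/def2-SVP, 61.9 kcal/mol at ωB97X-D/def2-SVP and 61.8 kcal/mol at M06-2X/def2-TZVP. The blind forecast of 45.0 kcal/mol for the barrier in electronic energy above the reactant at its lowest located minimum at M06-2X/def2-TZVP//B3LYP-D3(BJ)/def2-SVP in the gas phase proved 16.8 kcal/mol too low. The step as a whole carries a reaction energy of 15.2 kcal/mol at M06-2X/def2-TZVP//B3LYP-D3(BJ)/def2-SVP in the gas phase, in electronic energy, between the separate, relaxed molecules of the two sides.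

The geometry of the saddle point comes next. The optimised structure has a single imaginary frequency of 1691i cm-1, and the path runs in one stage. H7-H3 makes up 56% of the stretching of the three forming and breaking bonds in the imaginary mode, while H7-C7 makes up 22% of the stretching of the three forming and breaking bonds in the imaginary mode and C3-H3 makes up 22% of the stretching of the three forming and breaking bonds in the imaginary mode.

The departing pair of hydrogens is caught with H7-H3 at 1.09 Å at the transition state, set against H7-H3 at 0.76 Å at the product end of the path. The blind forecast of 0.98 Å for H7-H3 at the transition state proved 0.11 Å too short. On the side of C7, the path opens with H7-C7 at 1.11 Å at the reactant end of the path and arrives at H7-C7 at 1.53 Å at the transition state. The forecast of 1.55 Å for H7-C7 proved 0.02 Å too long, which counts as a hit. The matching bond on the other ring carbon has C3-H3 at 1.11 Å at the reactant end of the path and then C3-H3 at 1.49 Å at the transition state. C3-H3 at the transition state, 1.49 Å, is shorter than H7-C7, 1.53 Å.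

Lengths give one view of the bonds, and electron counts give another. Here the charges are IAO charges and the bond orders are of Wiberg's kind, in the IAO basis, at B3LYP-D3(BJ)/def2-SVP. The bond order of H7-C7 at the transition state, 0.46, and that of C3-H3, 0.48, are about the same, and the bond between the hydrogens has a bond order of 0.40 for H7-H3 at the transition state. Inside the ring, the computed values are a bond order of 1.25 for C7-C6, a bond order of 1.20 for C4-C3 and a bond order of 1.55 for C6-C4.

The four reacting atoms can be followed one at a time. H7 has a charge of 0.13 e on H7 at the reactant end of the path and then a charge of -0.01 e on H7 at the transition state. H3 has a charge of 0.14 e on H3 at the reactant end of the path and then a charge of 0.00 e on H3 at the transition state. C7 has a charge of -0.14 e on C7 at the reactant end of the path and then a charge of -0.09 e on C7 at the transition state. C3 has a charge of -0.14 e on C3 at the reactant end of the path and then a charge of -0.08 e on C3 at the transition state.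

What remains is the position of the saddle point along the path. Along the path H7-C7 and C3-H3 change together, and along the path H7-C7 and H7-H3 change together. H7-C7 has covered 50% of the way to its product bond order at the transition state, and C3-H3 has covered 48% of the way to its product bond order. H7-H3 has covered 41% of the way to its product bond order. On average the three forming and breaking bonds stand at 46% of their change in bond order, and the structure carries a synchronicity of 0.94 at the transition state. The blind forecast that the transition state would be central holds: the transition state is central.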